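Bonds to make and bonds to break, all from one drawing: `C[c:10]1[n:7][n:9][cH:1][n:5][n:3]1.O=C(C(F)(F)F)[CH:6]=[CH2:11]>>C[C@@:10]12[N:7]=[N:9][C@@H:1]([N:5]=[N:3]1)[CH2:11][C@H:6]2C(=O)C(F)(F)F`. Two carbon-carbon bonds form here, C10-C6 and C1-C11. No bond breaks outright: every atom of both partners is still there in the product, and the rest of the work is a change of bond order.

Start with the ring partner. It is a six-membered ring of four nitrogens and two carbons, running C10, N7, N9, C1, N5, N3 and back to C10. C10 carries a methyl group, C1 carries a hydrogen, and these two carbons stand opposite each other in the ring. The other partner is a vinyl ketone: C11 is the bare methylene end of the alkene, C6 is the alkene carbon that carries the ketone, and the ketone carbon in turn carries a trifluoromethyl group.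

Now read the connections off the labels. The ketone-bearing C6 bonds to the methyl-bearing C10, and the methylene C11 bonds to C1, the ring carbon with the hydrogen. In the same step, C6-C11 drops to a single bond. Each of C10-N3, C10-N7, N5-C1 and N9-C1 drops to a single bond as well. N3-N5 rises to a double bond, and N7-N9 rises to a double bond.

What comes out is a bicycle with C10 and C1 as its bridgeheads. Three two-atom bridges join them: N3 and N5, N7 and N9, C6 and C11. Any two of these bridges make a ring of six atoms with the bridgeheads. As drawn, C10, C1 and C6 are stereocentres, and the methyl group and the ketone stand on neighbouring carbons, C10 and C6.

All of this is one step as drawn, with one saddle point between the complex of the two partners and the bicycle. How high is that pass?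

Each number in a solvent rests on single points at the gas-phase geometries, in electronic energy at B3LYP-D3(BJ)/def2-SVP, and is set against the gas phase; the barrier is counted from the complex of the two partners; up to 0.5 kcal/mol counts as about the same. The calculation arrives at a barrier of 17.8 kcal/mol in the gas phase. With the conductor-like model, acetonitrile lowers the barrier by 1.0 kcal/mol; toluene lowers it by 0.5 kcal/mol: the second counts as about the same as in the gas phase. With SMD, acetonitrile lowers the barrier by 0.2 kcal/mol; toluene raises it by 1.0 kcal/mol: the first counts as about the same as in the gas phase. The two continuum models part most for toluene: SMD gives a barrier 1.5 kcal/mol higher than the conductor-like model. By charge is meant the IAO charge. The labelled atoms are C10, N7, N9, C1, N5 and N3 of the ring, with C6 and C11 of the alkene; at them C10-C6 and C1-C11 form, C6-C11 and the four ring carbon-nitrogen bonds drop to single bonds, and N3-N5 and N7-N9 rise to double bonds. Signs aside, the labelled atoms bear about as much charge at the transition state as at the reactant end of the path. Take 100 steps computed alike whose labelled atoms bear about as much charge, signs aside, at the transition state: acetonitrile in the conductor-like model lowers the barrier in 54 of them, leaves it about the same in 33 and raises it in 13; this step is among the 54 with the lower barrier; in SMD acetonitrile leaves this step's barrier about the same.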